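`FC(F)(F)/[CH:4]=[CH:8]/[CH:1]=[O:9].C1CC[C:6](=[CH2:3])C1`

Let us look at the drawing before anything else. In one molecule a chain of four heavy atoms runs C4, C8, C1, O9. C4 carries the trifluoromethyl group and one hydrogen, C8 carries one hydrogen, and C1 is the carbon of the aldehyde group, with O9 as its oxygen. There is a double bond between C4 and C8, a single bond between C8 and C1, and a double bond between C1 and O9. In the other molecule C6 is a member of a five-membered ring of carbons, and C3 is the methylene end of the double bond that C6 bears outside this ring. C3 carries two hydrogens and no other group.

Written out, the reaction is `FC(F)(F)/[CH:4]=[CH:8]/[CH:1]=[O:9].C1CC[C:6](=[CH2:3])C1>>FC(F)(F)[C@@H:4]1[CH:8]=[CH:1][O:9][C:6]2(CCCC2)[CH2:3]1`. The step drawn here, read from left to right, is a hetero-Diels-Alder reaction of a heterodiene with an alkene.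

Two bonds form, C4-C3 and O9-C6, and they close a ring of six atoms: C4, C8, C1, O9, C6, C3. C6 then belongs to two rings. In the drawn product, C4-C8, C1-O9 and C3-C6 each drop to a single bond, and C8-C1 rises to a double bond.

How high is the barrier to this saddle point? How far does that number differ from one level to another? And what does the reaction energy come to?

The saddle point and the minima on both sides come from optimisation at B3LYP-D3(BJ)/def2-SVP, and every other level we name is a single point on those geometries. The setting, unless another is named: electronic energy, B3LYP-D3(BJ)/def2-SVP, the gas phase, with a barrier measured from the separated molecules.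

We keep the geometries and change the level of the energy. We start with the level whose name differs from the geometry's own in the basis set alone. In electronic energy in the gas phase, the change from B3LYP-D3(BJ)/def2-SVP to B3LYP-D3(BJ)/6-31G(d)//B3LYP-D3(BJ)/def2-SVP moves the barrier, counted from the separated molecules, by 0.1 kcal/mol: the two values count as about the same.

Next stand two levels that share one functional and differ from each other in basis set. In electronic energy in the gas phase, the change from B3LYP-D3(BJ)/def2-SVP to M06-2X/6-311+G(d,p)//B3LYP-D3(BJ)/def2-SVP raises the barrier, counted from the separated molecules, by 5.2 kcal/mol. For the second of this pair, in electronic energy in the gas phase, the change from B3LYP-D3(BJ)/def2-SVP to M06-2X/6-31G(d)//B3LYP-D3(BJ)/def2-SVP raises the barrier, counted from the separated molecules, by 3.2 kcal/mol.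

Two levels remain, with one basis set between them and a functional each. In electronic energy in the gas phase, the change from B3LYP-D3(BJ)/def2-SVP to PBE0-D3(BJ)/def2-TZVP//B3LYP-D3(BJ)/def2-SVP raises the barrier, counted from the separated molecules, by 3.4 kcal/mol. And for the last of them, in electronic energy in the gas phase, the change from B3LYP-D3(BJ)/def2-SVP to ωB97X-D/def2-TZVP//B3LYP-D3(BJ)/def2-SVP raises the barrier, counted from the separated molecules, by 9.3 kcal/mol.

What, then, are the barriers themselves? Going through the levels in the same sequence, and starting from the geometry's own, the barrier in electronic energy above the separated molecules in the gas phase, always with the saddle point and the minima on both sides as optimised at B3LYP-D3(BJ)/def2-SVP, comes to 8.7 kcal/mol at B3LYP-D3(BJ)/def2-SVP, 8.8 kcal/mol at B3LYP-D3(BJ)/6-31G(d), 13.9 kcal/mol at M06-2X/6-311+G(d,p), 11.9 kcal/mol at M06-2X/6-31G(d), 12.1 kcal/mol at PBE0-D3(BJ)/def2-TZVP and 18.0 kcal/mol at ωB97X-D/def2-TZVP.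

Now the other end of the path, where `FC(F)(F)[C@@H]1C=COC2(CCCC2)C1` stands. For the step as a whole we write down a reaction energy of -39.7 kcal/mol at B3LYP-D3(BJ)/def2-SVP in the gas phase, in electronic energy, between the separate, relaxed molecules of the two sides, and beside it a reaction energy of -38.1 kcal/mol at B3LYP-D3(BJ)/6-31G(d)//B3LYP-D3(BJ)/def2-SVP in the gas phase, in electronic energy, between the separate, relaxed molecules of the two sides. Then come a reaction energy of -41.7 kcal/mol at M06-2X/6-311+G(d,p)//B3LYP-D3(BJ)/def2-SVP in the gas phase, in electronic energy, between the separate, relaxed molecules of the two sides and a reaction energy of -45.9 kcal/mol at M06-2X/6-31G(d)//B3LYP-D3(BJ)/def2-SVP in the gas phase, in electronic energy, between the separate, relaxed molecules of the two sides. Last on the board are a reaction energy of -41.3 kcal/mol at PBE0-D3(BJ)/def2-TZVP//B3LYP-D3(BJ)/def2-SVP in the gas phase, in electronic energy, between the separate, relaxed molecules of the two sides and a reaction energy of -37.4 kcal/mol at ωB97X-D/def2-TZVP//B3LYP-D3(BJ)/def2-SVP in the gas phase, in electronic energy, between the separate, relaxed molecules of the two sides.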